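Which bonds have to be made and broken in the step `C/[N:7]=[CH:5]/[C:2](C1CCC1)=[N+:1]=[N-:8]>>C[n:7]1[cH:5][c:2](C2CCC2)[n:1][n:8]1`?

As drawn, from left to right, this step is a ring closure of an alpha-diazoimine to a 1,2,3-triazole.

The one bond that has to be made is N7-N8, and the drawing shows no bond that has to break. N7-C5, the double bond of the imine, drops to a single bond, as does C2-N1, and C5-C2 rises to a double bond. In the reactant, N7 carries a methyl group and is doubly bonded to C5, which bears one hydrogen. C5 is singly bonded to C2, and C2 carries a cyclobutyl group and the diazo unit, with C2 doubly bonded to N1 and N1 doubly bonded to N8. N1 has a formal plus charge and N8 a formal minus charge. N8 is the terminal atom of the diazo unit and has no substituent. The new bond joins it to the imine nitrogen N7. The product is a neutral five-membered ring of three nitrogens and two carbons. Its ring atoms run N7, C5, C2, N1, N8.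

The structures are the gas-phase ones throughout, and a solvent model is laid on them in single-point calculations; the zero of every barrier is the reactant at its lowest located minimum; the level is B3LYP-D3(BJ)/def2-SVP throughout, and the kind of energy is electronic. From a conductor-like polarizable continuum model of acetonitrile to the SMD (solvation model based on density) continuum model of acetonitrile this step's barrier goes from 9.1 kcal/mol to 8.5 kcal/mol: a change of -0.6 kcal/mol. Looking at all 92 counted steps of this class, a median shift of -0.6 kcal/mol is found, and a span of -0.7 kcal/mol to -0.4 kcal/mol for eight of ten; this step, itself counted, lies within that span. If a further step of this class is in question, the barrier in the conductor-like model of acetonitrile less 0.6 kcal/mol serves as the estimate of the one in the SMD model of acetonitrile; the margin that goes with the estimate is 0.2 kcal/mol, the span's greatest distance from the median; that margin is on the change of model alone. For the step at hand, 9.1 kcal/mol less 0.6 kcal/mol gives 8.5 kcal/mol, the very value computed in the SMD model of acetonitrile, to the tenth; without the 0.6 kcal/mol of the rule the gap is 0.6 kcal/mol.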